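The bonds to be made and broken carry their atom labels in the reaction `CC[S:3]C.N#Cc1ccc([C:5](=[O:7])[O:2][OH:8])cc1>>CC[S@@:3](C)=[O:8].N#Cc1ccc([C:5]([OH:7])=[O:2])cc1`. The step drawn here, read from left to right, is an oxidation of a sulfide or thiophene at sulfur by a peracid. Two bonds form, S3-O8 and H8-O7, and two break, O8-H8 and O8-O2. The sulfide partner is ethyl methyl sulfide, `CC[S:3]C`. Its S3 is bonded to one ethyl group and one methyl group and, as drawn, bears no oxygen. The oxidant is para-cyanoperoxybenzoic acid, `N#Cc1ccc([C:5](=[O:7])[O:2][OH:8])cc1`. In this molecule C5 is the carbon of the peracid group: it is bonded to the benzene ring, doubly bonded to O7 and singly bonded to O2. O2 links C5 to O8, and O8 is the end of the chain, bonded only to O2 and H8. The benzene ring carries the cyano group para to C5. The ethyl group, the methyl group, the ring and the cyano group keep all their bonds as drawn, and both partners are neutral molecules. O8 is the oxygen atom that passes to sulfur, while H8 stays with the peracid fragment and moves from O8 to O7. At C5 the two oxygen atoms trade places: C5-O7 drops to a single bond, and O2-C5 rises to a double bond. The products are the sulfoxide `CC[S@@:3](C)=[O:8]`, drawn with a defined configuration at S3, which now bears O8, and the carboxylic acid `N#Cc1ccc([C:5](=[O:2])[OH:7])cc1`, with O7 as its hydroxyl oxygen and O2 as its carbonyl oxygen. Counted from the complex of the two partners: electronic energies, gas phase, geometries from B3LYP-D3(BJ)/def2-SVP throughout. From the separated molecules this step's barrier at B3LYP-D3(BJ)/def2-SVP reads 1.1 kcal/mol; they first bind to a complex 11.3 kcal/mol below them, and from that complex the barriers here are counted. The depth of the complex is no sharp number here: in a double-zeta basis close partners borrow each other's basis functions, and that lowers both the complex and the transition state by a few kcal/mol against the separated molecules. -3.3 kcal/mol: by so much this step's barrier moves from B3LYP-D3(BJ)/def2-SVP, 12.4 kcal/mol, to B3LYP-D3(BJ)/def2-TZVP, 9.1 kcal/mol. The class's own record, 75 steps computed alike: a median move of -3.3 kcal/mol, eight of ten from -4.7 kcal/mol to -2.0 kcal/mol: this step lies inside that span. For a next step of this class computed alike: add the class's median to the barrier at B3LYP-D3(BJ)/def2-SVP and allow for 1.4 kcal/mol: in eight of ten or more of these steps the sum lay that near the barrier at B3LYP-D3(BJ)/def2-TZVP. For this step too the sum came within the allowance: 9.1 kcal/mol, 0.0 kcal/mol from its barrier at B3LYP-D3(BJ)/def2-TZVP; taken as it is, the barrier at B3LYP-D3(BJ)/def2-SVP misses that at B3LYP-D3(BJ)/def2-TZVP by 3.3 kcal/mol; this step is itself among the 75 steps counted.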